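What happens, bond by bond, along the path of `c1ccc(/[CH:8]=[CH:5]/[CH2:9][B:4]2OCCO2)nc1>>c1ccc([C@@H:8]([CH:5]=[CH2:9])[B:4]2OCCO2)nc1`, and how high is its barrier?

In the reactant, B4 stands in a ring with two oxygen atoms and is bonded to the methylene carbon C9. C9 is joined to C5, and C5 is joined by a double bond to C8. C8 carries a pyridine ring, attached through the ring carbon next to the ring nitrogen. As drawn, B4-C8 forms and B4-C9 breaks, while C5-C8 drops to a single bond and C9-C5 rises to a double bond. As drawn, from left to right, this step is a 1,3-borotropic shift of an allylboron compound.

From the structures one would expect B4 to bridge C8 and C9 at one transition state with no separate intermediate, and the path should run in one continuous stage. The two changes at B4 should progress in concert. The forecaster reasoned that the reactant would gain from conjugation of its alkene with the pyridine ring, and that the product would lack it. The product should therefore lie above the reactant, and the transition state should be late. The forecaster thought that the two oxygen atoms would weaken B4 as a Lewis acid and raise the barrier. It reasoned that the ring nitrogen could lean toward B4 and partly offset this. The forecaster concluded that the barrier would rest on the balance of these effects and the lost conjugation.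

For the path itself, the level is B3LYP-D3(BJ)/def2-SVP in the gas phase and the energies are given in electronic energy, unless something else is named; a barrier is counted from the minimum at the reactant end of the path. The bond orders are of Wiberg's kind, in the IAO basis. Look at B4-C9 and B4-C8: 3% into the stretch of the path in which the bonds change, the electronic energy at B3LYP-D3(BJ)/def2-SVP in the gas phase stands at 18.9 kcal/mol above the minimum at the reactant end of the path; B4-C8 is 2.52 Å long (bond order 0.08), B4-C9 is 1.58 Å long (0.90).

Where does the transition state lie? The transition state lies at 55% of the stretch of the path in which the bonds change. The blind forecast that the transition state would be late does not hold: judged by how far the bond changes have come at the transition state, 51% on average (under 40% early, over 60% late), the transition state is central; the per cent of the stretch says where it lies on the way, which is another measure.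

How do B4-C9 and B4-C8 stand against each other at that point? B4-C9 and B4-C8 are about equally far along at the transition state. B4-C9 is half changed at 53% of the stretch of the path in which the bonds change, and B4-C8 is half changed at 56% of that stretch. As for the sequence, the blind forecast that the two bonds would change together along the path is left without a verdict here. On the shape of the path, the forecast that the path would run in one stage holds: along the path the bonds change in one stage.

How high is the climb to the transition state? The climb comes out as a barrier of 39.2 kcal/mol in electronic energy above the minimum at the reactant end of the path at ωB97M-V/def2-TZVP//B3LYP-D3(BJ)/def2-SVP in the gas phase. Beside it stands a barrier of 40.5 kcal/mol in electronic energy above the minimum at the reactant end of the path at B3LYP-D3(BJ)/def2-SVP in the gas phase. The blind forecast of 30.0 kcal/mol for the barrier in electronic energy above the minimum at the reactant end of the path at B3LYP-D3(BJ)/def2-SVP in the gas phase was 10.5 kcal/mol too low.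

Past the transition state, look again at B4-C8 and B4-C9: 76% into the stretch of the path in which the bonds change, the electronic energy at B3LYP-D3(BJ)/def2-SVP in the gas phase stands at 32.8 kcal/mol above the minimum at the reactant end of the path; B4-C8 is 1.64 Å long (bond order 0.74), B4-C9 is 2.21 Å long (0.21). The point at 76% of that stretch is not the path's end: its energy stands 25.8 kcal/mol above the minimum at the product end of the path. The calculation gives a 7.0 kcal/mol reaction energy in electronic energy between the minima at the two ends of the path at B3LYP-D3(BJ)/def2-SVP in the gas phase.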